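Start with the groups on the reacting atoms in `Fc1ccc(/[CH:9]=[CH:5]/[CH2:6][S:1][C:8]#[N:4])cc1>>Fc1ccc([C@@H:9]([N:4]=[C:8]=[S:1])[CH:5]=[CH2:6])cc1`. On the left, C9 carries the fluorophenyl ring and is joined by a double bond to C5. C6 is a methylene group next to C5, and it holds S1. S1 carries the cyano group, with C8 bound to it and N4 at its end. On the right, N4 sits on C9, which now carries the ring, a hydrogen and a vinyl group made of C5 and C6.

The N4-C9 bond forms, the S1-C6 bond breaks, C6-C5 rises to a double bond and C5-C9 drops to a single bond. C8-S1 rises to a double bond as well, and C8-N4 drops from a triple to a double bond. The reacting atoms form a ring of six atoms at the transition state. The step drawn here, read from left to right, is a [3,3]-sigmatropic rearrangement of an allylic cyanate or thiocyanate to an isocyanate or isothiocyanate.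

The forecaster pictured a transition state with positive charge on the allyl part, largely at C9. It thought that the fluorophenyl ring should stabilise that charge and keep the barrier down. The forecaster reasoned that the change from thiocyanate to isothiocyanate should release energy. It judged that the loss of conjugation between the ring and the alkene should take back part of that gain. The forecaster concluded that the reaction should still run downhill.

How high is the climb? The level is ωB97M-V/def2-TZVP//B3LYP-D3(BJ)/def2-SVP in the gas phase, the energies are given in electronic energy and a barrier is counted from the reactant at its lowest located minimum, unless something else is named. The step needs a barrier of 26.0 kcal/mol at ωB97M-V/def2-TZVP//B3LYP-D3(BJ)/def2-SVP in the gas phase, in electronic energy, above the reactant at its lowest located minimum. On the height of the climb, the blind forecast of 24.0 kcal/mol for the barrier in electronic energy above the reactant at its lowest located minimum at ωB97M-V/def2-TZVP//B3LYP-D3(BJ)/def2-SVP in the gas phase turned out 2.0 kcal/mol too low, which counts as a hit.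

That figure is bare electronic energy, and the other kinds of energy can be taken in turn. Zero-point energy is the energy of vibration that a molecule keeps even in its lowest state. With that term included, the calculation has a barrier of 25.4 kcal/mol at ωB97M-V/def2-TZVP//B3LYP-D3(BJ)/def2-SVP in the gas phase, in electronic energy with zero-point energy, above the reactant at its lowest located minimum. Going from electronic energy to electronic energy with zero-point energy at B3LYP-D3(BJ)/def2-SVP in the gas phase moves the barrier, counted from the reactant at its lowest located minimum, by 0.6 kcal/mol: the two values count as about the same. Next in line stands a barrier of 25.0 kcal/mol at ωB97M-V/def2-TZVP//B3LYP-D3(BJ)/def2-SVP in the gas phase, in enthalpy, above the reactant at its lowest located minimum. The plain harmonic treatment gives a barrier of 26.5 kcal/mol at ωB97M-V/def2-TZVP//B3LYP-D3(BJ)/def2-SVP in the gas phase, in free energy (harmonic, 1 atm), above the reactant at its lowest located minimum. Going from electronic energy to free energy (harmonic, 1 atm) at B3LYP-D3(BJ)/def2-SVP in the gas phase moves the barrier, counted from the reactant at its lowest located minimum, by 0.5 kcal/mol: the two values count as about the same. With the low modes handled apart, the saddle point stands at a barrier of 26.0 kcal/mol at ωB97M-V/def2-TZVP//B3LYP-D3(BJ)/def2-SVP in the gas phase, in free energy (low modes after Grimme, 1 atm), above the reactant at its lowest located minimum. Going from electronic energy to free energy (low modes after Grimme, 1 atm) at B3LYP-D3(BJ)/def2-SVP in the gas phase moves the barrier, counted from the reactant at its lowest located minimum, by 0.0 kcal/mol: the two values count as about the same. Switching the standard state gives a barrier of 26.5 kcal/mol at ωB97M-V/def2-TZVP//B3LYP-D3(BJ)/def2-SVP in the gas phase, in free energy (harmonic, 1 M), above the reactant at its lowest located minimum, and with the low modes handled apart it gives a barrier of 26.0 kcal/mol at ωB97M-V/def2-TZVP//B3LYP-D3(BJ)/def2-SVP in the gas phase, in free energy (low modes after Grimme, 1 M), above the reactant at its lowest located minimum.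

Where does the count begin? The path has its own end to count from, and from there the calculation has a barrier of 26.0 kcal/mol at ωB97M-V/def2-TZVP//B3LYP-D3(BJ)/def2-SVP in the gas phase, in electronic energy, above the minimum at the reactant end of the path.

Now to where the step leads. The step ends at a reaction energy of -0.2 kcal/mol at ωB97M-V/def2-TZVP//B3LYP-D3(BJ)/def2-SVP in the gas phase, in electronic energy, between the minima at the two ends of the path. The geometry method alone has a reaction energy of -5.8 kcal/mol at B3LYP-D3(BJ)/def2-SVP in the gas phase, in electronic energy, between the minima at the two ends of the path. The calculation also holds a reaction energy of -0.9 kcal/mol at ωB97M-V/def2-TZVP//B3LYP-D3(BJ)/def2-SVP in the gas phase, in electronic energy, between the reactant and the product, each at its lowest located minimum. The blind forecast of -6.0 kcal/mol for the reaction energy in electronic energy between the reactant and the product, each at its lowest located minimum at ωB97M-V/def2-TZVP//B3LYP-D3(BJ)/def2-SVP in the gas phase turned out 5.1 kcal/mol too low.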